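In `C[C:5](C[CH2:1][C:9](C)(O)[NH2:2])=[O:7]>>[H]/[N:2]=[C:9](\C)O.C[C:5]1([OH:7])C[CH2:1]1`, which bonds have to be made, which have to be broken, and how high is the barrier?

C1-C5 and O7-H2 have to be made, and C9-C1 and N2-H2 have to be broken. A carbon-carbon bond forms, a hydrogen-oxygen bond forms, a carbon-carbon bond breaks, a hydrogen-nitrogen bond breaks, a carbon-nitrogen single bond becomes a double bond and a carbon-oxygen double bond becomes a single bond: this pattern the step shares with the other members of its class, steps that start from one molecule, all from a public data set, all recomputed alike. For the class it counts which bonds change and which of them share an atom, nothing else in the molecule; no member has more than 10 non-hydrogen atoms.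

The reactant `C[C:5](=[O:7])C[CH2:1][C:9](C)([NH2:2])O` is an open carbon chain with a ketone at one end. C5 is the carbonyl carbon, double-bonded to O7, and it bears a methyl group and a methylene carbon. That methylene carbon is joined to another methylene carbon, C1. C1 is bonded to C9 at the other end of the chain, and C9 bears a methyl group, a hydroxyl group and the amino group on N2. H2 is one of the two hydrogens of that amino group.

One product is `C[C:5]1([OH:7])C[CH2:1]1`, with a new ring of three carbons: C5, C1 and the methylene carbon between them. C5-O7 drops to a single bond, and O7 now bears the former H2 as a hydroxyl group. The other product is `[H]/[N:2]=[C:9](\C)O`, the two-carbon fragment around C9. C9-N2 rises to a double bond, and N2 now bears one hydrogen. At the saddle point the reacting atoms C1, C5, O7, H2, N2 and C9 form a ring of six atoms.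

Barriers from the minimum at the reactant end of the path, in electronic energy, in the gas phase, on geometries optimised at B3LYP-D3(BJ)/def2-SVP. From B3LYP-D3(BJ)/def2-SVP to ωB97M-V/def2-TZVP this step's barrier goes from 67.7 kcal/mol to 75.4 kcal/mol: by +7.7 kcal/mol. Over 60 steps of the class, computed alike, that change has a median of +4.8 kcal/mol; its middle eight tenths run from +2.3 kcal/mol to +8.0 kcal/mol: this step lies inside that span. Take the barrier at B3LYP-D3(BJ)/def2-SVP of a next step computed alike and add the median of its class; the barrier at ωB97M-V/def2-TZVP should lie within 3.2 kcal/mol of that: it held in eight of ten or more of these steps. If nothing is added, this step's barrier at B3LYP-D3(BJ)/def2-SVP is 7.7 kcal/mol off the one at ωB97M-V/def2-TZVP; once the median is added the distance is 2.9 kcal/mol (the sum: 72.5 kcal/mol): within the allowance. This step is itself among the 60 steps counted.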